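Let us start with what is drawn on the board: `C[CH:5](C)[C:4](=O)/[CH:7]=[C:6](/N)O>>C[CH:5](C)[C@:6](N)(O)[CH:7]=[C:4]=O`. In the reactant `C[CH:5](C)[C:4](=O)/[CH:7]=[C:6](/N)O`, C5 is the central carbon of an isopropyl group, with two methyl groups on it, and it is bonded to C4. C4 is a ketone carbon, and its other neighbour is C7. C7 is joined by a double bond to C6, and C6 bears an amino group and a hydroxyl group. In the product `C[CH:5](C)[C@:6](N)(O)[CH:7]=[C:4]=O`, C5 sits on C6.

What has to happen, then? C5-C4 breaks. C5-C6 forms. C4, C7, C6 and C5 are the reacting atoms, and at the transition state they make a ring of four atoms. On the drawing, C4-C7 rises to a double bond. C6-C7 drops to a single bond.

Before we look at any number, we have a forecast made from the structures alone. The forecaster reasoned that the reactant is stabilised by conjugation across the ketone and the double bond, and that the product would give all of this up. It expected the product to lie above the reactant, so the climb should include that cost. The forecaster argued that a saturated carbon could not bond well to both ends at once, and that this would add to the climb. On the sequence, the forecaster thought that the old bond to the ketone carbon would stretch ahead of the new one. It reasoned that C6 would not take up the isopropyl carbon until that carbon had been set free. The forecaster pictured a late transition state with the new bond still long. It also expected a separate stage on the way down, in which the new bond would close and C6 would rehybridise.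

Now we walk along the path. Two conventions go on the board: what follows is electronic energy at B3LYP-D3(BJ)/def2-SVP in the gas phase wherever nothing else is named, with each barrier counted from the minimum at the reactant end of the path, and bond orders are Wiberg bond orders in the IAO basis.

Where is the top, and where does C5 stand between its two partners there? In the calculation, 44% into the stretch of the path in which the bonds change, the electronic energy at B3LYP-D3(BJ)/def2-SVP in the gas phase stands at 69.7 kcal/mol above the minimum at the reactant end of the path; C5-C6 is 2.27 Å long (bond order 0.31), C5-C4 is 2.14 Å long (0.38). This is the saddle point itself: the transition state comes at 44% of the stretch of the path in which the bonds change. For its place on the path, the blind forecast that the transition state would be late does not hold: judged by how far the bond changes have come, the transition state is central.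

How high is that? The path's own top gives a barrier of 69.7 kcal/mol in electronic energy above the minimum at the reactant end of the path at B3LYP-D3(BJ)/def2-SVP in the gas phase. Beside it, the single-point energy on the same geometry comes out as a barrier of 73.1 kcal/mol in electronic energy above the minimum at the reactant end of the path at ωB97M-V/def2-TZVP//B3LYP-D3(BJ)/def2-SVP in the gas phase. Concerning the height, the blind forecast of 62.0 kcal/mol for the barrier in electronic energy above the minimum at the reactant end of the path at B3LYP-D3(BJ)/def2-SVP in the gas phase was 7.7 kcal/mol too low.

Next we ask for the two bonds to C5 one at a time. C5-C4 reaches half of its change at 36% of the stretch of the path in which the bonds change. C5-C6 reaches half of its change at 56% of that stretch. Turning to the sequence: the blind forecast that C5-C4 would change before C5-C6 along the path has the numbers leaning in its favour: they put C5-C4 ahead, though not by enough on every measure for a firm call.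

What remains is the product end of the stretch, where we look again at both distances from C5. There, 97% into the stretch of the path in which the bonds change, the electronic energy at B3LYP-D3(BJ)/def2-SVP in the gas phase stands at 41.5 kcal/mol above the minimum at the reactant end of the path; C5-C6 is 1.80 Å long (bond order 0.85), C5-C4 is 2.58 Å long (0.01). The blind forecast that the path would run in two stages does not hold: along the path the bonds change in one stage.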